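Two molecules stand at the start. In `CC(C)(C)[N+:1](=[CH2:6])[O-:8]` the nitrogen N1 carries a tert-butyl group, and it is bound to the methylene end C6 by a double bond and to the oxygen O8 by a single one. N1 bears a positive formal charge and O8 a negative one. C6 and O8, both bound to N1, are the reacting ends. In `N#CC[C:2]#[CH:5]` a triple bond joins C2 to C5. C5 is the terminal carbon and bears one hydrogen; C2 bears a methylene group, and that group carries the cyano group.

The ends C6 and O8 each need a partner, and the triple bond offers two different carbons. That leaves two ways to pair them. On the substituted carbon at carbon path, `CC(C)(C)[N+:1](=[CH2:6])[O-:8].N#CC[C:2]#[CH:5]>>CC(C)(C)[N:1]1[CH2:6][C:2](CC#N)=[CH:5][O:8]1`, C6-C2 forms and O8-C5 forms. On the substituted carbon at oxygen path, `CC(C)(C)[N+:1](=[CH2:6])[O-:8].N#CC[C:2]#[CH:5]>>CC(C)(C)[N:1]1[CH2:6][CH:5]=[C:2](CC#N)[O:8]1`, C6-C5 forms and O8-C2 forms. Both ways end in a ring of five atoms. In either product C6-N1 drops to a single bond, and a double bond remains between C2 and C5. The cyanomethyl group comes to sit on the ring carbon next to C6 in `CC(C)(C)[N:1]1[CH2:6][C:2](CC#N)=[CH:5][O:8]1` and on the ring carbon next to O8 in `CC(C)(C)N1CC=C(CC#N)O1`.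

Three things are open. How far has each path come at its transition state? What barrier does each path have? And where do the two transition states differ?

Take the transition states. On each path the reacting atoms form a ring of five atoms there. The measures used from here on need naming: the charges are IAO charges and the bond orders are of Wiberg's kind, in the IAO basis, at B3LYP-D3(BJ)/def2-SVP. Where on the path do these structures stand? The transition state is early in both paths. And do the two new bonds of the substituted carbon at carbon path keep pace with each other? C6-C2 and O8-C5 are about equally far along at the transition state of the substituted carbon at carbon path.

How high are the two barriers? Here the level is ωB97M-V/def2-TZVP//B3LYP-D3(BJ)/def2-SVP in the gas phase, energies are told in electronic energy and a barrier is measured from the separated molecules, save where something else is named. The two paths start from the same two molecules. Going from the substituted carbon at oxygen path to the substituted carbon at carbon path raises the barrier in electronic energy above the separated molecules at ωB97M-V/def2-TZVP//B3LYP-D3(BJ)/def2-SVP in the gas phase by 1.5 kcal/mol, from 9.1 kcal/mol to 10.6 kcal/mol. With both barriers in view, the substituted carbon at oxygen path is favoured over the substituted carbon at carbon path, of the paths computed.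

What sets the two transition states apart? Begin with what they share: the two paths are about the same in the mean share of their change in bond order that the two forming bonds have made, the charge on C6 and the synchronicity, all at the transition state.

Next come the charges on O8 and on C2 and C5, the carbons that take different partners on the two paths. One transition state carries -0.42 e on O8 at the transition state of the substituted carbon at carbon path, -0.10 e on C2 and -0.14 e on C5. The other carries -0.44 e on O8 at the transition state of the substituted carbon at oxygen path, -0.26 e on C5 and 0.02 e on C2.

What do the two rings come to once they are closed? The reaction energy in electronic energy between the separate, relaxed molecules of the two sides at ωB97M-V/def2-TZVP//B3LYP-D3(BJ)/def2-SVP in the gas phase on the substituted carbon at carbon path, -52.3 kcal/mol, is higher than that on the substituted carbon at oxygen path, -54.0 kcal/mol.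

One more pair of barriers remains to be set beside the first: the barrier in electronic energy above the separated molecules at B3LYP-D3(BJ)/def2-SVP in the gas phase on the substituted carbon at carbon path, 5.3 kcal/mol, is higher than that on the substituted carbon at oxygen path, 4.1 kcal/mol.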